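`Br[C:7]1=[CH:4][CH:6]=[CH:1][C@H:8]1[SiH3:5]>>Br[C:7]1([SiH3:5])[CH:8]=[CH:1][CH:6]=[CH:4]1`

`F[C:7]1=[CH:4][CH:6]=[CH:1][C@H:8]1[SiH3:5]>>F[C:7]1([SiH3:5])[CH:4]=[CH:6][CH:1]=[CH:8]1`

The two reactions shown share their class: either one, taken from left to right as drawn, is a [1,5]-sigmatropic shift of a silyl group around a cyclopentadiene ring.

The bromo member and the fluoro member share one frame: a five-membered carbon ring of C7, C4, C6, C1 and C8, with a silyl group whose silicon is Si5. On the left-hand side of each reaction stands a cyclopentadiene with the silyl group on C8, a ring carbon that also carries a hydrogen, and with double bonds at C7-C4 and C6-C1. On the right-hand side stands a cyclopentadiene with the silyl group and the halogen both on C7. Si5-C7 forms and Si5-C8 breaks. C8-C1 and C4-C6 rise to double bonds, and C7-C4 and C6-C1 drop to single bonds. The one changed group is the halogen: bromine in the bromo member, fluorine in the fluoro member. On the left-hand side it stands on C7, an atom whose bonds change, next to C8. On the right-hand side it stands on that same C7, which now holds Si5.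

Reactants and products keep the structures optimised at B3LYP-D3(BJ)/def2-SVP, at whichever level their energy is computed; a reaction energy is, for both members, the difference between the reactant and the product, each at its lowest located minimum, left-hand side subtracted from right-hand side; a difference of 1.0 kcal/mol or less is too close to call; above that, the lower reaction energy is the more negative or less positive one; the four reaction energies are electronic energies, computed for the gas phase. The bromo member's reaction energy at B3LYP-D3(BJ)/def2-SVP amounts to 2.7 kcal/mol, the fluoro member's to 9.3 kcal/mol; the difference comes to 6.6 kcal/mol, and the lower value belongs to the bromo member. At ωB97M-V/def2-TZVP, 2.5 kcal/mol is computed as the reaction energy of the bromo member, 8.4 kcal/mol as that of the fluoro member: a difference of 5.9 kcal/mol, and the bromo member lies lower. Run the fluoro member's reaction forwards and the bromo member's backwards, on paper: the energy of that exchange is the fluoro member's reaction energy less the bromo member's. As the level changes, the bromo member's reaction energy shifts by -0.2 kcal/mol, the fluoro member's by -0.9 kcal/mol; that takes the difference from +6.6 kcal/mol to +5.9 kcal/mol: a change of 0.7 kcal/mol. From 107 reactions of this class 132 pairs were formed and counted: a pair's difference changes by a median of 0.9 kcal/mol, against 0.9 kcal/mol for a reaction energy alone, both as sizes; in eight pairs out of ten the change is 1.6 kcal/mol or less; 112 pairs can be ranked at B3LYP-D3(BJ)/def2-SVP, and at ωB97M-V/def2-TZVP the ranking is unchanged in 106, reversed in none and lost, as too close, in 6; this pair is part of that count. Given a further pair from this class, estimate the difference at ωB97M-V/def2-TZVP by the one at B3LYP-D3(BJ)/def2-SVP; eight times out of ten the two lie within 1.6 kcal/mol; of the 112 ranked pairs the ranking survives in 106; single reaction energies are shifted no more than differences in this class: 0.9 kcal/mol against 0.9 kcal/mol in the median; agreement between the two settings is counted; the accuracy of either level is a separate matter. For this pair the rule is off by 0.7 kcal/mol, a miss within the 1.6 kcal/mol that covers eight pairs in ten; the bromo member stays the lower member, at B3LYP-D3(BJ)/def2-SVP and at ωB97M-V/def2-TZVP.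

How often such an estimate holds was counted on some computed cases of the class; for further cases it may hold less often.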